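The bonds to be made in `C[N-:4][N+:9]#[C:7]c1ccc([N+](=O)[O-])cc1.[CH:8]#[CH:3]>>C[n:4]1[n:9][c:7](-c2ccc([N+](=O)[O-])cc2)[cH:8][cH:3]1` are C7-C8 and N4-C3, and no bond has to be broken outright. As drawn, from left to right, this step is a 1,3-dipolar cycloaddition of a nitrile imine to an alkyne. The left-hand partner, `C[N-:4][N+:9]#[C:7]c1ccc([N+](=O)[O-])cc1`, is a chain of atoms: a methyl group on N4, N4 bonded to N9, N9 triply bonded to C7, and C7 carrying a benzene ring with a nitro group in the para position. As drawn, N4 bears the formal negative charge and N9 the formal positive one. The two ends of this chain, N4 and C7, are the atoms that take up the new bonds. The other partner, `[CH:8]#[CH:3]`, is acetylene: C8 and C3 joined by a triple bond, with one hydrogen on each carbon and no substituent at either end. C7 pairs with C8, and N4 pairs with C3. Two drawn multiple bonds are affected: C7-N9 is a triple bond on the left of the arrow and a ring bond on the right, and C8-C3 is the same. The benzene ring takes no part in the bond changes as drawn, and the nitro group keeps its own formal charges. What is new in `C[n:4]1[cH:3][cH:8][c:7](-c2ccc([N+](=O)[O-])cc2)[n:9]1` is a five-membered pyrazole ring, closed by C7-C8 and N4-C3, with the two nitrogens adjacent. The formal charges on N4 and N9 are gone. N4 bears the methyl group, C7 the nitrophenyl group, C8 and C3 one hydrogen each, and N9 no substituent. Counted from the separated molecules: electronic energies, gas phase, geometries from B3LYP-D3(BJ)/def2-SVP throughout. At B3LYP/def2-SVP this step's barrier is 8.9 kcal/mol, at B3LYP-D3(BJ)/def2-SVP 3.6 kcal/mol: a move by -5.3 kcal/mol. Among the 103 steps of its class computed alike the median move is -5.8 kcal/mol; between -7.5 kcal/mol and -4.8 kcal/mol lie eight of ten: this step lies inside that span. The barrier at B3LYP/def2-SVP with the class's median added came within 1.7 kcal/mol of the barrier at B3LYP-D3(BJ)/def2-SVP in eight of ten or more of these steps: allow for as much on a next step of the class. For this step the sum is 3.1 kcal/mol and the barrier at B3LYP-D3(BJ)/def2-SVP 3.6 kcal/mol: 0.5 kcal/mol apart, within the allowance; without the median added the miss is 5.3 kcal/mol; this step is one of the 103 steps counted.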